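Start with the groups on the reacting atoms, class, and keep the drawn step in front of you: `C[C@H:3]1[CH:2]=[C:8](C2OCCO2)[O:9]1>>C/[CH:3]=[CH:2]/[C:8](C1OCCO1)=[O:9]`. A methyl group and a hydrogen sit on C3, which is a stereocentre. C2 carries one hydrogen and nothing else. C8 carries the dioxolane ring, attached through the carbon between that ring's two oxygens, and O9 has no substituent at all. The dioxolane ring stays intact from left to right, and so does the methyl group.

Now, what has to change? The reactant's small ring has four members, three carbons and one oxygen, and in the product that ring is gone. O9-C3 breaks. O9-C8 rises to a double bond, C2-C3 rises to a double bond, and C8-C2 drops to a single bond. You end with an open chain that has a carbonyl group at C8.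

The step drawn here, read from left to right, is a four-electron ring opening of a 2H-oxete.

That leaves you with questions. How long is O9-C3 at the saddle point, and how far has it come? What about the other three bonds? For this part, the bond orders are of Wiberg's kind, in the IAO basis and the charges are IAO charges, at B3LYP-D3(BJ)/def2-SVP.

Take the breaking bond. The optimised reactant has an O9-C3 distance of 1.48 Å at the reactant end of the path, and the saddle point shows an O9-C3 distance of 1.97 Å at the transition state. How much of that bond remains? The calculation finds an O9-C3 bond order of 0.52, and O9-C3 stands at 46% of its change in bond order. And the three bonds whose order changes? The same structure carries an O9-C8 bond order of 1.32, a C2-C3 bond order of 1.23 and a C8-C2 bond order of 1.50.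

Does charge pile up on the oxygen as the ring opens? You read a charge of -0.40 e on O9 at the reactant end of the path and a charge of -0.46 e on O9 at the transition state. For the carbon at the other end of the breaking bond, the pair is a charge of 0.13 e on C3 at the reactant end of the path and a charge of 0.12 e on C3 at the transition state.

Where does all this put the transition state, and how does the path run? The saddle point is central, and along the path the bonds change in one stage.

How high is the climb, and where does the step end? Energies are given in free energy (low modes after Grimme, 1 M) at ωB97M-V/def2-TZVP//B3LYP-D3(BJ)/def2-SVP in the gas phase, unless something else is named, and a barrier is counted from the reactant at its lowest located minimum. The reactant faces a barrier in free energy (low modes after Grimme, 1 M) above the reactant at its lowest located minimum at ωB97M-V/def2-TZVP//B3LYP-D3(BJ)/def2-SVP in the gas phase that comes to 23.1 kcal/mol. The step ends at `C/C=C/C(=O)C1OCCO1` with a reaction energy of -25.1 kcal/mol in free energy (low modes after Grimme, 1 M) between the separate, relaxed molecules of the two sides at ωB97M-V/def2-TZVP//B3LYP-D3(BJ)/def2-SVP in the gas phase.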